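Bonds to make and break, read off `Cc1cc(C(=O)C(F)(F)F)c[n:9][c:6]1[N:7]=[N+:1]=[N-:5]>>Cc1cc(C(=O)C(F)(F)F)c[n:9]2[c:6]1[n:7][n:1][n:5]2`: N9-N5 has to form, and as drawn no bond breaks. N5 is the free end of the azide chain that runs from C6 through N7 and N1. N9 is the ring nitrogen bonded to C6, so joining N5 to N9 closes a ring through C6, N7 and N1. C6-N7, drawn single in the azide, gains double-bond character in the ring of the product. Counting atoms in the drawn product: a five-membered ring of four nitrogens and one carbon, fused to the six-membered ring. The methyl group stands on the ring carbon next to C6, and the trifluoroacetyl group stands two ring atoms away from N9. Neither group is part of the bonds in question.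

The step drawn here, read from left to right, is an azide-tetrazole ring closure.

So what is open? How high is the saddle point on the way to N9-N5? How far does that height move when the same structures are scored at other levels? And where does the product end up relative to the azide?

Note to self: one saddle point can carry several correct barrier numbers, and each value stays tied to its setting. The setting, unless another is named: electronic energy, ωB97M-V/def2-TZVP//B3LYP-D3(BJ)/def2-SVP, the gas phase, with a barrier measured from the reactant at its lowest located minimum. Closing the ring costs a 20.0 kcal/mol barrier at ωB97M-V/def2-TZVP//B3LYP-D3(BJ)/def2-SVP in the gas phase, in electronic energy, above the reactant at its lowest located minimum.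

Now the same saddle point with the levels side by side. Keeping the structures of the saddle point and of the minima on both sides as B3LYP-D3(BJ)/def2-SVP gave them, the barrier in electronic energy above the reactant at its lowest located minimum in the gas phase is 20.3 kcal/mol at B3LYP-D3(BJ)/def2-SVP, 17.6 kcal/mol at B3LYP-D3(BJ)/6-31G(d), 20.6 kcal/mol at PBE0-D3(BJ)/def2-SVP, 20.9 kcal/mol at ωB97X-D/6-311+G(d,p) and 20.0 kcal/mol at ωB97M-V/def2-TZVP.

Next, each shift against the level that produced the geometries. Taking the split-valence Pople basis entry, with B3LYP-D3(BJ)/def2-SVP as the reference, B3LYP-D3(BJ)/6-31G(d)//B3LYP-D3(BJ)/def2-SVP gives a barrier, counted from the reactant at its lowest located minimum, that is 2.7 kcal/mol lower, in electronic energy in the gas phase. Then the next functional on the same structures: with B3LYP-D3(BJ)/def2-SVP as the reference, PBE0-D3(BJ)/def2-SVP//B3LYP-D3(BJ)/def2-SVP moves the barrier, counted from the reactant at its lowest located minimum, by no more than 0.3 kcal/mol, in electronic energy in the gas phase: the two values count as about the same. The range-separated entry comes after that, and with B3LYP-D3(BJ)/def2-SVP as the reference, ωB97X-D/6-311+G(d,p)//B3LYP-D3(BJ)/def2-SVP moves the barrier, counted from the reactant at its lowest located minimum, by no more than 0.6 kcal/mol, in electronic energy in the gas phase: the two values count as about the same.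

Remaining item for these notes: where the step leads, the product set against the azide.

The step has a -3.1 kcal/mol reaction energy at ωB97M-V/def2-TZVP//B3LYP-D3(BJ)/def2-SVP in the gas phase, in electronic energy, between the minima at the two ends of the path. It also shows a 2.9 kcal/mol reaction energy at B3LYP-D3(BJ)/def2-SVP in the gas phase, in electronic energy, between the minima at the two ends of the path.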